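How high is the barrier for this step, and what does its transition state look like: `FC(F)(F)[C:5](=[O:2])[O:9][C@H:8]1CC[CH2:1]1>>FC(F)(F)[C:5]([OH:2])=[O:9].C1C[CH:1]=[CH:8]1`?

The forecaster pictured a cyclic transition state with O2 taking H1 from C1 as C8-O9 stretched and broke. As drawn, from left to right, this step is an ester pyrolysis (syn elimination of an acid from a carboxylic or carbonic ester).

Let us read the drawing slowly. C5 carries the trifluoromethyl group and two oxygens, the carbonyl oxygen O2 and the ester oxygen O9. O9 is bound to C8, a carbon of a four-membered ring. C1 is the ring neighbour of C8 and bears H1. From left to right, H1-O2 forms, while H1-C1 and C8-O9 break. C1-C8 rises to a double bond inside the ring. O9-C5 rises to a double bond and C5-O2 drops to a single bond.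

Now, what would somebody expect from these structures alone? The forecaster reasoned that the trifluoromethyl group would make the departing carboxylate a better leaving group. The forecaster argued that this should advance the carbon-oxygen cleavage and lower the barrier relative to a plain acetate. The four-membered ring was thought to work against this. The forecaster concluded that the barrier should land below that of an unactivated acetate. The forecaster expected C8-O9 to stretch well beyond a normal length because the good leaving group should encourage charge separation. H1-C1 should lengthen and still be unbroken at the saddle point. The forecaster judged the transition state central since breaking should be appreciable on both fronts while the new pi bond was still forming.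

Now we can open the calculation, one bond at a time. Take the bond that loses the hydrogen. The optimised structures have H1-C1 measuring 1.10 Å at the reactant end of the path and H1-C1 measuring 1.28 Å at the transition state. The forecast of 1.35 Å for H1-C1 came out 0.07 Å too long, which counts as a hit.

The other breaking bond is the one to the ester oxygen. Computed geometries give C8-O9 measuring 1.44 Å at the reactant end of the path, then C8-O9 measuring 2.14 Å at the transition state. On this bond, the forecast of 2.00 Å for C8-O9 came out 0.14 Å too short, which counts as a hit.

The hydrogen's new partner deserves a look as well. Its bond appears with H1-O2 measuring 1.35 Å, set beside H1-O2 measuring 0.99 Å at the product end of the path. The saddle point also has an angle H1-C1-C8-O9 of -5° at the transition state.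

For the look of the saddle point, the charges are IAO charges and the bond orders are of Wiberg's kind, in the IAO basis, at B3LYP-D3(BJ)/def2-SVP. There we find H1-O2 with a bond order of 0.33 at the transition state, H1-C1 with a bond order of 0.50 and C8-O9 with a bond order of 0.26. The bond order of H1-C1 at the transition state, 0.50, is larger than that of C8-O9, 0.26. The bonds around the ring of reacting atoms carry orders as well, with C1-C8 with a bond order of 1.35 at the transition state, O9-C5 with a bond order of 1.52 and C5-O2 with a bond order of 1.42.

Progress along each bond is the next thing to read. H1-O2 has covered 43% of the way to its product bond order. H1-C1 has covered 50% of the way to its product bond order. C8-O9 has covered 71% of the way to its product bond order. C8-O9 is further along than H1-O2 at the transition state. On average the three forming and breaking bonds stand at 54% of their change in bond order at the transition state, and the calculation assigns a synchronicity of 0.85 at the transition state. The blind forecast that the transition state would be central holds: the saddle point is central. The path runs in one stage.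

That leaves your first question, the energy. The level is ωB97M-V/def2-TZVP//B3LYP-D3(BJ)/def2-SVP in the gas phase and the energies are given in electronic energy, unless something else is named; a barrier is counted from the reactant at its lowest located minimum. The two ends of the step differ by a reaction energy of 26.1 kcal/mol in electronic energy between the separate, relaxed molecules of the two sides at ωB97M-V/def2-TZVP//B3LYP-D3(BJ)/def2-SVP in the gas phase.

Now for the climb itself. Keeping the structures of the saddle point and of the minima on both sides as B3LYP-D3(BJ)/def2-SVP gave them, the barrier in electronic energy above the reactant at its lowest located minimum in the gas phase is 47.2 kcal/mol at B3LYP-D3(BJ)/def2-SVP, 50.1 kcal/mol at B3LYP/6-31G(d), 53.1 kcal/mol at M06-2X/6-311+G(d,p), 53.6 kcal/mol at M06-2X/def2-TZVP and 51.3 kcal/mol at ωB97M-V/def2-TZVP. The blind forecast of 43.0 kcal/mol for the barrier in electronic energy above the reactant at its lowest located minimum at ωB97M-V/def2-TZVP//B3LYP-D3(BJ)/def2-SVP in the gas phase came out 8.3 kcal/mol too low.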